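The question is how high the barrier of the step `C[C:9](=[O:3])/[C:2](c1ncco1)=[C:7](/C)[CH3:8]>>C/[C:9]([OH:3])=[C:2](\c1ncco1)[C:7](C)=[CH2:8]` comes out at each level of theory applied to it, and what each level does to the number.

C9 is a carbonyl carbon: it holds O3 by a double bond and carries a methyl group. Its neighbour C2 bears the oxazole ring and stands in a double bond to C7. C7 carries two methyl groups, and one of them is C8, the carbon that holds H8. Read along the chain, the atoms run C8, C7, C2, C9, O3, and H8 sits on C8 in the reactant and on O3 in the product.

The H8-C8 bond breaks and the H8-O3 bond forms. C9-O3 drops to a single bond and C2-C9 rises to a double bond. C7-C2 drops to a single bond and C8-C7 rises to a double bond.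

As drawn, from left to right, this step is a [1,5] sigmatropic shift of hydrogen from a methyl group, cis to the carbonyl group, to the oxygen of an enone or enal, giving a dienol.

The saddle point and the minima on both sides were optimised at B3LYP-D3(BJ)/def2-SVP, and every other level in this answer is a single point on those structures. The level is B3LYP-D3(BJ)/def2-SVP in the gas phase, the energies are given in electronic energy and a barrier is counted from the reactant at its lowest located minimum, unless something else is named.

Three questions remain open. What does going to each of the other levels do to the barrier? How high does the barrier stand at each of them? What reaction energy comes with each?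

The shifts are taken one functional after another, and within a functional one basis set after another. Begin with the level whose name opens like that of the geometry's own level. From B3LYP-D3(BJ)/def2-SVP to B3LYP/6-31G(d)//B3LYP-D3(BJ)/def2-SVP the barrier, counted from the reactant at its lowest located minimum, rises by 4.4 kcal/mol; both barriers are in electronic energy in the gas phase. Two levels then share one functional and differ in basis set. From B3LYP-D3(BJ)/def2-SVP to M06-2X/6-311+G(d,p)//B3LYP-D3(BJ)/def2-SVP the barrier, counted from the reactant at its lowest located minimum, rises by 4.2 kcal/mol; both barriers are in electronic energy in the gas phase. With the second basis set of the pair, from B3LYP-D3(BJ)/def2-SVP to M06-2X/def2-TZVP//B3LYP-D3(BJ)/def2-SVP the barrier, counted from the reactant at its lowest located minimum, rises by 3.8 kcal/mol; both barriers are in electronic energy in the gas phase. Another functional comes next. From B3LYP-D3(BJ)/def2-SVP to PBE0-D3(BJ)/def2-TZVP//B3LYP-D3(BJ)/def2-SVP the barrier, counted from the reactant at its lowest located minimum, moves by 0.1 kcal/mol: the two values count as about the same; both barriers are in electronic energy in the gas phase. One functional remains. From B3LYP-D3(BJ)/def2-SVP to ωB97M-V/def2-TZVP//B3LYP-D3(BJ)/def2-SVP the barrier, counted from the reactant at its lowest located minimum, rises by 4.5 kcal/mol; both barriers are in electronic energy in the gas phase.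

Now the barriers themselves, in the same order of levels, with the value at the geometry's own level at the head. Keeping the structures of the saddle point and of the minima on both sides as B3LYP-D3(BJ)/def2-SVP gave them, the barrier in electronic energy above the reactant at its lowest located minimum in the gas phase is 24.0 kcal/mol at B3LYP-D3(BJ)/def2-SVP, 28.4 kcal/mol at B3LYP/6-31G(d), 28.2 kcal/mol at M06-2X/6-311+G(d,p), 27.8 kcal/mol at M06-2X/def2-TZVP, 23.9 kcal/mol at PBE0-D3(BJ)/def2-TZVP and 28.5 kcal/mol at ωB97M-V/def2-TZVP.

Now the reaction energies, from the reactant to the dienol, in that order again.

The optimised structures give the step a 7.2 kcal/mol reaction energy at B3LYP-D3(BJ)/def2-SVP in the gas phase, in electronic energy, between the reactant and the product, each at its lowest located minimum. Next stands an 11.6 kcal/mol reaction energy at B3LYP/6-31G(d)//B3LYP-D3(BJ)/def2-SVP in the gas phase, in electronic energy, between the reactant and the product, each at its lowest located minimum. The pair of levels sharing a functional brings a 6.6 kcal/mol reaction energy at M06-2X/6-311+G(d,p)//B3LYP-D3(BJ)/def2-SVP in the gas phase, in electronic energy, between the reactant and the product, each at its lowest located minimum and a 6.2 kcal/mol reaction energy at M06-2X/def2-TZVP//B3LYP-D3(BJ)/def2-SVP in the gas phase, in electronic energy, between the reactant and the product, each at its lowest located minimum. Then comes a 6.3 kcal/mol reaction energy at PBE0-D3(BJ)/def2-TZVP//B3LYP-D3(BJ)/def2-SVP in the gas phase, in electronic energy, between the reactant and the product, each at its lowest located minimum, and the series closes with a 7.7 kcal/mol reaction energy at ωB97M-V/def2-TZVP//B3LYP-D3(BJ)/def2-SVP in the gas phase, in electronic energy, between the reactant and the product, each at its lowest located minimum.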